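Question: for the addition `[H]/[N:5]=[N:9]/[CH:4]=[CH2:3].N/[CH:2]=[N:1]/O>>N[CH:2]1[NH:5][N:9]2[CH2:3][CH:4]2[N:1]1O`, where on the path does the transition state lie, in what sequence do the new bonds appear, and how high is the barrier?

Start with the drawn structures. In `[H]/[N:5]=[N:9]/[CH:4]=[CH2:3]` the nitrogen N5 bears a hydrogen and is doubly bonded to N9. N9 is joined to C4, and C4 is doubly bonded to the terminal methylene carbon C3. In `N/[CH:2]=[N:1]/O` the carbon C2 bears an amino group and is doubly bonded to N1, which bears a hydroxy group. The product `N[CH:2]1[NH:5][N:9]2[CH2:3][CH:4]2[N:1]1O` is bicyclic. A five-membered ring holds C2, N5, N9, C4 and N1, and a three-membered ring holds N9, C3 and C4. Three bonds form: N1-C4, C3-N9 and C2-N5. As drawn, C4-C3 drops to a single bond, N9-N5 drops to a single bond, and C2-N1 drops to a single bond. At the transition state the reacting atoms form a ring of six atoms.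

What would one expect from the structures alone? The forecaster reasoned that the vinyl diazene would have to bring its terminal carbon onto the central nitrogen to make the small ring. It thought that this closure would create a cyclic dipole across which the second molecule could then add. The closure of the small ring was expected to be the costly part, so C3-N9 should change before N1-C4. The forecaster pictured a single saddle point with two stages, where the small ring would close and the bonds to the partner would develop afterwards. It judged that the transition state should be central. The forecaster argued that making a three-membered ring and separating charge in a conjugated system should cost a great deal, so the barrier was expected to be high.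

Now the computed path. Two conventions apply: unless something else is named, an energy here is an electronic energy at B3LYP-D3(BJ)/def2-SVP in the gas phase, and a barrier is counted from the complex of the two partners, and by bond order is meant the Wiberg bond order in the IAO basis, by charge the IAO charge.

The place to look is the top of the profile, with the three new contacts side by side: at 50% of the stretch of the path in which the bonds change the electronic energy at B3LYP-D3(BJ)/def2-SVP in the gas phase is 39.1 kcal/mol above the complex of the two partners, with N1-C4 at 1.57 Å (bond order 0.79), C3-N9 at 2.27 Å (0.33), C2-N5 at 1.94 Å (0.45). For the step the calculation finds a 39.1 kcal/mol barrier in electronic energy above the complex of the two partners at B3LYP-D3(BJ)/def2-SVP in the gas phase. A single-point energy on the same geometries gives a 43.6 kcal/mol barrier in electronic energy above the complex of the two partners at ωB97M-V/def2-TZVP//B3LYP-D3(BJ)/def2-SVP in the gas phase. Concerning the height: the blind forecast of 35.0 kcal/mol for the barrier in electronic energy above the complex of the two partners at B3LYP-D3(BJ)/def2-SVP in the gas phase lies 4.1 kcal/mol under the calculated value. The blind forecast that the transition state would be central holds: judged by how far the bond changes have come, the transition state is central.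

Next comes the sequence of the new bonds. N1-C4 is half changed at 31% of the stretch of the path in which the bonds change, while C3-N9 is half changed at 67% of that stretch. As for which of these two moves when, the blind forecast that C3-N9 would change before N1-C4 along the path does not hold: along the path N1-C4 changes before C3-N9. On the shape of the path, the forecast that the path would run in two stages does not hold: the path runs in one stage.

What remains to be seen is how the three-membered ring stands at the product end of the stretch, where at 99% of the stretch of the path in which the bonds change the electronic energy at B3LYP-D3(BJ)/def2-SVP in the gas phase is 19.7 kcal/mol above the complex of the two partners, with N1-C4 at 1.45 Å (bond order 1.00), C3-N9 at 1.79 Å (0.81), C2-N5 at 1.48 Å (0.94).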